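`CO[C:3]1([OH:4])C[CH:6]1O.[O:2]=[CH2:8]`

Six atoms make up the ring in which the bonds change at the saddle point: C3, O4, H4, O2, C8 and C6. Four of them belong to the cyclopropanol `CO[C:3]1([OH:4])C[CH:6]1O`, and the other two are the carbon and oxygen of formaldehyde, `[O:2]=[CH2:8]`.

What happens around that ring? C6-C3 breaks, which opens the three-membered carbon ring. C6-C8 forms and joins the freed carbon to the methylene carbon of formaldehyde. O4-H4 breaks and O2-H4 forms, so the hydroxyl hydrogen passes from one oxygen to the other. C3-O4 rises to a double bond, and C8-O2 drops to a single bond. The product is the open-chain ester `CO[C:3](=[O:4])C[CH:6](O)[CH2:8][OH:2]`, with a new hydroxymethyl group on C6.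

Where do the geometries come from? The saddle point and the minima on both sides of it were optimised at B3LYP-D3(BJ)/def2-SVP in the gas phase. Each other level enters as a single point on those same structures.

How are the energies counted? Throughout, energies are given in electronic energy at B3LYP-D3(BJ)/def2-SVP in the gas phase, unless something else is named, and a barrier is counted from the separated molecules.

How high is the barrier at the level of the geometries? The calculation gives a 9.7 kcal/mol barrier in electronic energy above the separated molecules at B3LYP-D3(BJ)/def2-SVP in the gas phase.

What does the same functional give once its dispersion term is left out? The calculation gives a 15.5 kcal/mol barrier in electronic energy above the separated molecules at B3LYP/def2-SVP//B3LYP-D3(BJ)/def2-SVP in the gas phase. Put as a difference, at B3LYP-D3(BJ)/def2-SVP, in electronic energy, the D3(BJ) dispersion term lowers the barrier, counted from the separated molecules, by 5.8 kcal/mol.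

What does the next functional give, with its own basis set? Here the calculation gives a 16.3 kcal/mol barrier in electronic energy above the separated molecules at M06-2X/def2-TZVP//B3LYP-D3(BJ)/def2-SVP in the gas phase.

And the third functional? For it the calculation gives a 17.4 kcal/mol barrier in electronic energy above the separated molecules at ωB97M-V/def2-TZVP//B3LYP-D3(BJ)/def2-SVP in the gas phase.

How far does each of these two levels move the number from that of the geometries' own level? According to the calculation, going from B3LYP-D3(BJ)/def2-SVP to M06-2X/def2-TZVP//B3LYP-D3(BJ)/def2-SVP, in electronic energy in the gas phase, raises the barrier, counted from the separated molecules, by 6.5 kcal/mol. In the same way, going from B3LYP-D3(BJ)/def2-SVP to ωB97M-V/def2-TZVP//B3LYP-D3(BJ)/def2-SVP, in electronic energy in the gas phase, raises the barrier, counted from the separated molecules, by 7.6 kcal/mol.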